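Student: When someone quotes "the barrier" for this cycloaddition, which number do they mean?

Tutor: Let us start from the two molecules as drawn. The diene `[CH2:2]=[CH:6]/[CH:7]=[CH:4]/OC` carries a methoxy group on C4, while its other end, C2, is a plain methylene. The partner `[CH2:3]=[CH:5]C(N)=O` carries a primary amide group on C5, and C3 is its methylene end. In the step, C2-C3 forms and C4-C5 forms, C6-C7 rises to a double bond, C2-C6, C4-C7 and C3-C5 drop to single bonds, and the product `CO[C@H]1C=CCC[C@@H]1C(N)=O` has the methoxy group and the amide group on neighbouring ring carbons. At the saddle point the reacting atoms form a ring of six atoms, and the path treated is the exo one with the amide carbonyl group s-cis to the reacting C3-C5 double bond.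

Before any number, here is what a forecaster who saw only the structures made of them. The forecaster reasoned that the oxygen lone pair pushes density toward C4 and that the amide carbonyl pulls density from C5. It reasoned that the amide pulls less than an ester or a nitrile would, so the barrier should lie somewhat below that of a pair without such groups. For the reaction energy, the forecaster argued that trading two pi bonds for two sigma bonds should release much energy, and that the loss of conjugation on both partners should take a little of it back.

Now a convention is needed: energies are given in electronic energy at ωB97M-V/def2-TZVP//B3LYP-D3(BJ)/def2-SVP in the gas phase, unless something else is named, and a barrier is counted from the separated molecules. For this saddle point the calculation gives a barrier in electronic energy above the separated molecules at ωB97M-V/def2-TZVP//B3LYP-D3(BJ)/def2-SVP in the gas phase that comes to 16.6 kcal/mol. On the height of the climb, the blind forecast of 15.5 kcal/mol for the barrier in electronic energy above the separated molecules at ωB97M-V/def2-TZVP//B3LYP-D3(BJ)/def2-SVP in the gas phase came out 1.1 kcal/mol too low, which counts as a hit. The blind forecast of -40.0 kcal/mol for the reaction energy in electronic energy between the separate, relaxed molecules of the two sides at ωB97M-V/def2-TZVP//B3LYP-D3(BJ)/def2-SVP in the gas phase came out 3.9 kcal/mol too high.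

That was the bare electronic energy, and the kinds of energy can be walked through one after another. With the vibrations at rest included, one finds a barrier in electronic energy with zero-point energy above the separated molecules at ωB97M-V/def2-TZVP//B3LYP-D3(BJ)/def2-SVP in the gas phase that comes to 18.8 kcal/mol. Next comes a barrier in enthalpy above the separated molecules at ωB97M-V/def2-TZVP//B3LYP-D3(BJ)/def2-SVP in the gas phase that comes to 17.8 kcal/mol. The step to free energy is a separate matter: going from electronic energy to free energy (harmonic, 1 atm) at B3LYP-D3(BJ)/def2-SVP in the gas phase raises the barrier, counted from the separated molecules, by 15.6 kcal/mol. Treating the low modes differently leads to a barrier in free energy (low modes after Grimme, 1 atm) above the separated molecules at ωB97M-V/def2-TZVP//B3LYP-D3(BJ)/def2-SVP in the gas phase that comes to 32.8 kcal/mol.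

A standard state fixes the concentration to which a free energy refers, and for dissolved species that is one mole per litre in place of a gas at one atmosphere. Quoted that way, the same saddle point has a barrier in free energy (harmonic, 1 M) above the separated molecules at ωB97M-V/def2-TZVP//B3LYP-D3(BJ)/def2-SVP in the gas phase that comes to 30.3 kcal/mol.

Last, the method can be changed while the geometries stay as they are: on the geometries optimised at B3LYP-D3(BJ)/def2-SVP, the saddle point's and those of the minima on both sides, the barrier in electronic energy above the separated molecules in the gas phase comes to 9.4 kcal/mol at B3LYP-D3(BJ)/def2-SVP, 15.3 kcal/mol at M06-2X/def2-TZVP, 13.4 kcal/mol at ωB97X-D/def2-SVP, 17.3 kcal/mol at ωB97X-D/def2-TZVP and 16.6 kcal/mol at ωB97M-V/def2-TZVP. Against the geometry's own method, going from B3LYP-D3(BJ)/def2-SVP to ωB97X-D/def2-TZVP//B3LYP-D3(BJ)/def2-SVP, in electronic energy in the gas phase, raises the barrier, counted from the separated molecules, by 7.9 kcal/mol.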